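`COC(OC)c1ccc([C:4]2=[CH:9][C:6](=[O:3])[C:1](=[O:7])[O:8]2)cc1`

Two bonds have to break, O8-C1 and C1-C6, and the step as drawn is `COC(OC)c1ccc([C:4]2=[CH:9][C:6](=[O:3])[C:1](=[O:7])[O:8]2)cc1>>COC(OC)c1ccc([C:4]([CH:9]=[C:6]=[O:3])=[O:8])cc1.[C-:1]#[O+:7]`. As drawn, from left to right, this step is a loss of carbon monoxide from a furan-2,3-dione to an alpha-oxoketene. The reactant, `COC(OC)c1ccc([C:4]2=[CH:9][C:6](=[O:3])[C:1](=[O:7])[O:8]2)cc1`, holds a five-membered ring of O8, C1, C6, C9 and C4. In that ring O8 is the one heteroatom, and C1 and C6 are neighbouring carbonyl carbons: C1 carries O7 and is bonded to O8, while C6 carries O3 and is bonded to C9. C9 bears one hydrogen and is joined by a double bond to C4. C4 bears the benzene ring, whose para position holds a dimethoxymethyl group. Breaking O8-C1 opens the ring at the oxygen, and breaking C1-C6 takes C1 out of the carbon chain. C1 then has O7 as its one partner, and the pair leaves as `[C-:1]#[O+:7]`, drawn with a triple bond, a formal negative charge on C1 and a formal positive charge on O7. No new bond joins atoms that were apart in the reactant. O8-C4 rises to a double bond, and O8 is the ketone oxygen on C4 in the product. C9-C4 drops to a single bond. C6-C9 rises to a double bond. The organic product, `COC(OC)c1ccc([C:4](=[O:8])[CH:9]=[C:6]=[O:3])cc1`, has a chain that runs from the benzene ring through C4 to C9 and ends at C6, which is doubly bonded to both C9 and O3. One level serves throughout, B3LYP-D3(BJ)/def2-SVP, and the energies are electronic; the structures are the gas-phase ones throughout, and a solvent model is laid on them in single-point calculations; a barrier is counted from the reactant at its lowest located minimum. In the gas phase this step's barrier is 28.7 kcal/mol; in a conductor-like polarizable continuum model of toluene it is 30.5 kcal/mol; that makes a shift of +1.8 kcal/mol. Among the steps counted for the class, 368 in all, the median shift of the barrier is +1.7 kcal/mol; eight of ten lie between +0.9 kcal/mol and +2.0 kcal/mol; this step is one of the counted; it lies within that span. Turning to a further step of this class, to get the barrier in the conductor-like model of toluene, add 1.7 kcal/mol to the one in the gas phase, plus or minus 0.8 kcal/mol (so far does the span reach from its median); the margin is on the shift alone, not on how true the continuum model is. Worked through for this step, 28.7 kcal/mol plus 1.7 kcal/mol equals 30.4 kcal/mol; computed in the conductor-like model of toluene, the barrier is 30.5 kcal/mol, so that 0.1 kcal/mol lies between the two, inside the margin; had nothing been added, 1.8 kcal/mol would lie between the two.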